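How far does the barrier of this step differ from one level of theory to another?

Let us begin with the drawing itself: `CC(=O)OC[N+:1]([B-:7](F)(F)[CH2:3][CH:2]=[CH2:4])=[CH2:5]>>CC(=O)OC[N:1]([B:7](F)F)[CH2:5][CH2:4][CH:2]=[CH2:3]`. On the left, B7 carries two fluorine atoms and is bonded to N1 and to C3. C3 is the carbon of a three-carbon chain whose other end, C2 and C4, is a double bond. N1 is doubly bonded to the methylene carbon C5, and it also holds a methylene group bearing an acetate ester. N1 has a formal plus charge and B7 a formal minus charge. On the right, both charges are gone and the chain hangs on C5.

Now compare the two sides atom by atom. C4-C5 forms and C3-B7 breaks. C2-C3 rises to a double bond, C4-C2 drops to a single bond, and N1-C5 drops to a single bond. The step drawn here, read from left to right, is a transfer of the allyl group from boron to the imine carbon within the adduct of an allylborane with an imine, over a ring of six, giving an aminoborane. At the saddle point, the reacting atoms form a ring of six, and its shape is a boat.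

How high is the barrier to this change? What energy separates the two ends? And how far do those numbers differ when the level is changed?

The saddle point and the minima on both sides were optimised at B3LYP-D3(BJ)/def2-SVP, and each other level here is a single point on those structures. Here the level is B3LYP-D3(BJ)/def2-SVP in the gas phase, energies are told in electronic energy and a barrier is measured from the reactant at its lowest located minimum, save where something else is named. For the step, the calculation finds a barrier of 10.0 kcal/mol above the reactant at its lowest located minimum, in electronic energy at B3LYP-D3(BJ)/def2-SVP in the gas phase. The reaction as a whole comes with a reaction energy of -28.9 kcal/mol between the reactant and the product, each at its lowest located minimum, in electronic energy at B3LYP-D3(BJ)/def2-SVP in the gas phase.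

Let us keep the basis set and take the next functional name: B3LYP/def2-SVP. For the step, we now have a barrier of 12.3 kcal/mol above the reactant at its lowest located minimum, in electronic energy at B3LYP/def2-SVP//B3LYP-D3(BJ)/def2-SVP in the gas phase. The reaction as a whole comes with a reaction energy of -29.9 kcal/mol between the reactant and the product, each at its lowest located minimum, in electronic energy at B3LYP/def2-SVP//B3LYP-D3(BJ)/def2-SVP in the gas phase. Going from B3LYP-D3(BJ)/def2-SVP to B3LYP/def2-SVP//B3LYP-D3(BJ)/def2-SVP, in electronic energy in the gas phase, raises the barrier, counted from the reactant at its lowest located minimum, by 2.3 kcal/mol.

The remaining level carries a different functional name and a different basis set: M06-2X/def2-TZVP. Here the step has a barrier of 12.7 kcal/mol above the reactant at its lowest located minimum, in electronic energy at M06-2X/def2-TZVP//B3LYP-D3(BJ)/def2-SVP in the gas phase. For the reaction as a whole, the calculation gives a reaction energy of -29.7 kcal/mol between the reactant and the product, each at its lowest located minimum, in electronic energy at M06-2X/def2-TZVP//B3LYP-D3(BJ)/def2-SVP in the gas phase. Going from B3LYP-D3(BJ)/def2-SVP to M06-2X/def2-TZVP//B3LYP-D3(BJ)/def2-SVP, in electronic energy in the gas phase, raises the barrier, counted from the reactant at its lowest located minimum, by 2.7 kcal/mol.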